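`CO/[CH:7]=[CH:8]/[CH:4]=[CH2:3].O=C1C[C:1](=[CH2:9])C(=O)O1`

Six atoms make up the ring in which the bonds change: C3, C4, C8 and C7 from one molecule, C1 and C9 from the other, in `CO/[CH:7]=[CH:8]/[CH:4]=[CH2:3].O=C1C[C:1](=[CH2:9])C(=O)O1>>CO[C@H:7]1[CH:8]=[CH:4][CH2:3][C@@:1]2(CC(=O)OC2=O)[CH2:9]1`. The step drawn here, read from left to right, is a Diels-Alder reaction.

Two molecules stand on the left. One is a butadiene whose four-carbon chain runs C3, C4, C8, C7, with double bonds C3-C4 and C8-C7. A methoxy group sits on its end carbon C7, and the other end, C3, is a methylene end. The other molecule is itaconic anhydride, a five-membered cyclic anhydride. C1 is a ring carbon of it, and a double bond outside the ring joins C1 to the methylene carbon C9. One molecule stands on the right: a spiro compound in which a new six-membered carbon ring and the anhydride ring share C1. Two bonds are new. C3-C1 joins the methylene end of the butadiene to the ring carbon of the anhydride, and C7-C9 joins the methoxy-bearing end to the methylene carbon. Three double bonds are gone: C3-C4, C8-C7 and C1-C9 each drops to a single bond. C4-C8 rises to a double bond, the one double bond of the new carbon ring. As drawn, the product has a defined configuration at C7, which bears the methoxy group, and at the spiro carbon C1.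

Both reaction energies are differences between the separate, relaxed molecules of the two sides, product side less reactant side; in this class two molecules become one; energies, geometries and harmonic frequencies alike come from B3LYP-D3(BJ)/def2-SVP, gas phase. The correction of this step is +4.8 kcal/mol: its reaction energy is -40.8 kcal/mol in electronic energy and -36.0 kcal/mol with zero-point energy. Zero-point energy is what vibrations hold even at absolute zero; where two molecules join, part of their translation and rotation turns into new vibrations, which add to the product side's zero-point energy. Across all classes, over 22,029 computed steps in which two molecules become one (none larger than 28 non-hydrogen atoms), the median of the corrections is +4.5 kcal/mol and four in five fall between +3.4 kcal/mol and +5.6 kcal/mol; so a step of no known class is estimated by its electronic reaction energy plus 4.5 kcal/mol, with 1.1 kcal/mol as the margin. That count is mostly of cycloadditions, though, and a whole class of any kind can lie outside its margin. Among 4,083 counted steps of this class the median correction is +5.1 kcal/mol; +3.6 kcal/mol to +5.6 kcal/mol holds four in five; this step lies inside that range. With the class known, add 5.1 kcal/mol to a further step's electronic reaction energy to get the one with zero-point energy, with a margin of 1.5 kcal/mol, as far as that range reaches from the median; what the margin covers is the correction's spread, not the error of a reaction energy. Here the rule by the count of molecules yields -36.3 kcal/mol and the calculation -36.0 kcal/mol: a gap of 0.3 kcal/mol, inside that rule's margin of 1.1 kcal/mol. The class's rule on this step: -40.8 kcal/mol plus 5.1 kcal/mol gives -35.7 kcal/mol, 0.3 kcal/mol from the computed -36.0 kcal/mol, inside the class's margin of 1.5 kcal/mol; on this step neither rule is the closer.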